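`Br[C:1]#[N+:6][O-:8].O=S(=O)(c1ccc(Cl)cc1)[C:9]#[N:7]`

The ring to watch has five atoms: C1, N6 and O8 stand in one molecule, C9 and N7 in the other. The reaction as drawn is `Br[C:1]#[N+:6][O-:8].O=S(=O)(c1ccc(Cl)cc1)[C:9]#[N:7]>>O=S(=O)(c1ccc(Cl)cc1)[c:9]1[o:8][n:6][c:1](Br)[n:7]1`. The step drawn here, read from left to right, is a 1,3-dipolar cycloaddition of a nitrile oxide to a cyano group. Reading the structures: C1 carries the bromine and is bonded to N6, which has the formal positive charge, and O8 is the terminal oxygen with the formal negative charge. C9 is the cyano carbon, bonded to the sulfur of the sulfonyl group, and the aryl ring on that sulfur has a chlorine para to it. C1-N7 forms and O8-C9 forms. That closes the product ring, which runs O8, N6, C1, N7, C9, with the bromine still on C1 and the sulfonyl group still on C9.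

What do I quote when somebody asks for the barrier of this step? How high is it, and above what? How far apart do the possible starting points lie? What becomes of the number on the same geometries at other levels, and what becomes of it in a solvent model?

What follows is electronic energy at ωB97M-V/def2-TZVP on geometries from B3LYP-D3(BJ)/def2-SVP in the gas phase, with each barrier counted from the separated molecules, wherever nothing else is named. For this step the calculation gives a barrier of 9.2 kcal/mol in electronic energy above the separated molecules at ωB97M-V/def2-TZVP//B3LYP-D3(BJ)/def2-SVP in the gas phase.

Those separated molecules are one zero. The two partners also form a complex at the reactant end of the path, and that minimum is a starting point of its own. The second number to keep is a barrier of 15.5 kcal/mol in electronic energy above the complex of the two partners at ωB97M-V/def2-TZVP//B3LYP-D3(BJ)/def2-SVP in the gas phase. How far apart do the two zeros lie at the level of the geometry itself? Counted from the complex of the two partners the barrier in electronic energy at B3LYP-D3(BJ)/def2-SVP in the gas phase is 8.9 kcal/mol higher than counted from the separated molecules. Keep basis-set superposition in mind: with a double-zeta basis, partners that sit close use each other's basis functions, so the complex and the saddle point both come out a few kcal/mol too low relative to the separated molecules. Note to self: always write the zero next to the barrier.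

Next question: same geometries, other levels. Side by side, on the geometries optimised at B3LYP-D3(BJ)/def2-SVP, the saddle point's and those of the minima on both sides, the barrier in electronic energy above the separated molecules in the gas phase comes to 5.1 kcal/mol at B3LYP-D3(BJ)/def2-SVP, 12.5 kcal/mol at M06-2X/def2-TZVP, 5.7 kcal/mol at PBE0-D3(BJ)/def2-SVP, 12.7 kcal/mol at ωB97X-D/def2-TZVP and 9.2 kcal/mol at ωB97M-V/def2-TZVP. Now each against the geometry's own level. With B3LYP-D3(BJ)/def2-SVP as the reference, M06-2X/def2-TZVP//B3LYP-D3(BJ)/def2-SVP gives a barrier, counted from the separated molecules, that is 7.4 kcal/mol higher, in electronic energy in the gas phase. Then, with B3LYP-D3(BJ)/def2-SVP as the reference, ωB97X-D/def2-TZVP//B3LYP-D3(BJ)/def2-SVP gives a barrier, counted from the separated molecules, that is 7.6 kcal/mol higher, in electronic energy in the gas phase. Last of the three, with B3LYP-D3(BJ)/def2-SVP as the reference, PBE0-D3(BJ)/def2-SVP//B3LYP-D3(BJ)/def2-SVP moves the barrier, counted from the separated molecules, by no more than 0.6 kcal/mol, in electronic energy in the gas phase: the two values count as about the same.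

One change of setting remains: a continuum around the molecules, with two solvents and two models for each. For the first solvent, the barrier, counted from the separated molecules, rises by 2.7 kcal/mol on the way from the gas phase into a conductor-like polarizable continuum model of acetonitrile, at B3LYP-D3(BJ)/def2-SVP, in electronic energy, and the barrier, counted from the separated molecules, rises by 1.5 kcal/mol on the way from the gas phase into the SMD (solvation model based on density) continuum model of acetonitrile, at B3LYP-D3(BJ)/def2-SVP, in electronic energy. For the second, the barrier, counted from the separated molecules, rises by 1.5 kcal/mol on the way from the gas phase into a conductor-like polarizable continuum model of toluene, at B3LYP-D3(BJ)/def2-SVP, in electronic energy, and the barrier, counted from the separated molecules, moves by 0.9 kcal/mol on the way from the gas phase into the SMD (solvation model based on density) continuum model of toluene, at B3LYP-D3(BJ)/def2-SVP, in electronic energy: the two values count as about the same.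

Where does the step lead, once the ring is closed? The path shows a reaction energy of -52.9 kcal/mol in electronic energy between the minima at the two ends of the path at B3LYP-D3(BJ)/def2-SVP in the gas phase. The path also shows a reaction energy of -60.3 kcal/mol in electronic energy between the minima at the two ends of the path at ωB97M-V/def2-TZVP//B3LYP-D3(BJ)/def2-SVP in the gas phase.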